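Which bonds change in `CO[C@H:4]1[C:7](=O)[CH:8]=[C:1]1c1ccco1>>CO/[CH:4]=[C:1](\c1ccco1)[CH:8]=[C:7]=O`, how high is the barrier of this step, and how far does that barrier differ from case to case? The reactant is drawn as a four-membered ring of four carbons, taken in order C4, C7, C8 and C1. C4 is a stereocentre that carries a methoxy group and one hydrogen. Its ring neighbour C7 is the ketone carbon, so the methoxy group sits on the carbon next to the carbonyl. C8 carries one hydrogen and is joined to C1 by the only carbon-carbon double bond of the ring. C1 carries a furan ring, attached through the furan carbon next to its oxygen, and is joined by a single bond to C4, which closes the ring. The ketone carbon C7 therefore has two single ring bonds, one to C4 and one to C8.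

The product is drawn as an open chain with the furan as its only ring. In it C4 carries the methoxy group and one hydrogen and stands in a double bond to C1. C1 carries the furan ring and a single bond to C8. C8 carries its hydrogen and stands in a double bond to C7, and C7 stands in a double bond to the oxygen. The end of the chain is a ketene.

Read across the arrow, one bond breaks, C7-C4, and no new bond forms. That break opens the ring between the ketone carbon and the carbon that bears the methoxy group. C7-C8 rises to a double bond. C1-C4 rises to a double bond. C8-C1 drops to a single bond. The methoxy group, the furan ring and the oxygen on C7 stay on the carbons that carry them, and all of these changes belong to the same step.

Energies are electronic, at B3LYP-D3(BJ)/def2-SVP; the barrier is counted from the minimum at the reactant end of the path; each number in a solvent rests on single points at the gas-phase geometries and is set against the gas phase; 0.5 kcal/mol or less counts as about the same. For this ring opening the calculation finds a barrier of 21.6 kcal/mol in the gas phase. For acetonitrile, the conductor-like model raises the barrier by 1.2 kcal/mol; SMD raises it by 1.5 kcal/mol. For toluene, the conductor-like model raises the barrier by 0.7 kcal/mol; SMD raises it by 1.1 kcal/mol. Between the two solvents in the conductor-like model the barrier differs by 0.5 kcal/mol, which counts as about the same. By charge is meant the IAO charge. The labelled atoms are the four ring carbons of the reactant as drawn, C1, C4, C7 and C8: C7-C4 breaks, C7-C8 and C1-C4 rise to double bonds, and C8-C1 drops to a single bond. The labelled atoms bear about as much charge, whatever its sign, at the transition state as at the reactant end of the path. Take 100 steps computed alike whose labelled atoms bear about as much charge, signs aside, at the transition state: acetonitrile in the conductor-like model lowers the barrier in 51 of them, leaves it about the same in 33 and raises it in 16; this step is among the 16 with the higher barrier; in SMD acetonitrile raises this step's barrier.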